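Question: what does "the barrier" mean for the ring closure of `[CH2:3]=[CH:1]/[CH:9]=[CH:2]/[N+](=O)[O-]` with `CO/[CH:7]=[CH:6]/C#N` to `CO[C@H]1CC=C[C@H]([N+](=O)[O-])[C@@H]1C#N`, and how does its value depend on how it is quoted?

Read the drawn structures. In the diene the nitro group sits on C2, and C3 at the other end is an unsubstituted methylene carbon. In the alkene C7 bears the methoxy group and C6 the cyano group. C3-C7 forms and C2-C6 forms. C1-C9 rises to a double bond, while C3-C1, C9-C2 and C7-C6 each drop to a single bond. The reacting atoms form a ring of six at the transition state, which is endo. In the product the nitro-bearing and the cyano-bearing carbons are neighbours.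

The forecaster reasoned that the nitro group makes the diene electron-poor, with C3 as its most electrophilic site. It reasoned that methoxy pushes and cyano pulls in the alkene, so that C6 would be the electron-rich end. The forecaster judged the pairing asked about to be the mismatched one, and it expected a barrier somewhat above that of an ordinary activated cycloaddition. For the reaction energy the forecaster expected a strongly downhill exchange of two pi bonds for two sigma bonds, but it thought that lost conjugation in both partners should temper it.

A convention comes before any energy: unless something else is named, an energy here is an electronic energy at ωB97M-V/def2-TZVP on geometries from B3LYP-D3(BJ)/def2-SVP in the gas phase, and a barrier is counted from the separated molecules. For this saddle point the calculation gives a barrier in electronic energy above the separated molecules at ωB97M-V/def2-TZVP//B3LYP-D3(BJ)/def2-SVP in the gas phase that comes to 27.1 kcal/mol. On the height of the climb, the blind forecast of 22.0 kcal/mol for the barrier in electronic energy above the separated molecules at ωB97M-V/def2-TZVP//B3LYP-D3(BJ)/def2-SVP in the gas phase came out 5.1 kcal/mol too low. The blind forecast of -33.0 kcal/mol for the reaction energy in electronic energy between the separate, relaxed molecules of the two sides at ωB97M-V/def2-TZVP//B3LYP-D3(BJ)/def2-SVP in the gas phase came out 5.6 kcal/mol too high.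

Now the kind of energy, one step at a time. With vibrations included at their lowest level, going from electronic energy to electronic energy with zero-point energy at B3LYP-D3(BJ)/def2-SVP in the gas phase raises the barrier, counted from the separated molecules, by 1.4 kcal/mol. Next, going from electronic energy to enthalpy at B3LYP-D3(BJ)/def2-SVP in the gas phase moves the barrier, counted from the separated molecules, by 0.6 kcal/mol, which counts as about the same. For the free energy, going from electronic energy to free energy (harmonic, 1 atm) at B3LYP-D3(BJ)/def2-SVP in the gas phase raises the barrier, counted from the separated molecules, by 14.8 kcal/mol. Treating the low modes differently leads to a barrier in free energy (low modes after Grimme, 1 atm) above the separated molecules at ωB97M-V/def2-TZVP//B3LYP-D3(BJ)/def2-SVP in the gas phase that comes to 42.6 kcal/mol. The standard state of a free energy for dissolved species is a fixed reference concentration of one mole per litre for every species, in place of a reference pressure. With that state the same saddle point has a barrier in free energy (low modes after Grimme, 1 M) above the separated molecules at ωB97M-V/def2-TZVP//B3LYP-D3(BJ)/def2-SVP in the gas phase that comes to 40.7 kcal/mol.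

Then the level of theory: on the geometries optimised at B3LYP-D3(BJ)/def2-SVP, the saddle point's and those of the minima on both sides, the barrier in electronic energy above the separated molecules in the gas phase comes to 20.6 kcal/mol at B3LYP-D3(BJ)/def2-SVP, 25.3 kcal/mol at B3LYP-D3(BJ)/def2-TZVP, 22.1 kcal/mol at PBE0-D3(BJ)/def2-TZVP, 28.9 kcal/mol at ωB97X-D/def2-TZVP and 27.1 kcal/mol at ωB97M-V/def2-TZVP. Against the geometry's own level, going from B3LYP-D3(BJ)/def2-SVP to ωB97X-D/def2-TZVP//B3LYP-D3(BJ)/def2-SVP, in electronic energy in the gas phase, raises the barrier, counted from the separated molecules, by 8.3 kcal/mol.

The media remain. For acetonitrile, going from the gas phase to the SMD (solvation model based on density) continuum model of acetonitrile at B3LYP-D3(BJ)/def2-SVP, in electronic energy, moves the barrier, counted from the separated molecules, by 0.7 kcal/mol, which counts as about the same. For toluene, going from the gas phase to the SMD (solvation model based on density) continuum model of toluene at B3LYP-D3(BJ)/def2-SVP, in electronic energy, raises the barrier, counted from the separated molecules, by 1.5 kcal/mol.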